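`C[C:2][O:3]C.C[SiH:6](C)c1cccnc1`

You have three bonds to deal with here: C2-Si6 and C2-H6 have to be made, and Si6-H6 has to be broken. Here is the reaction as drawn, with those atoms labelled: `C[C:2][O:3]C.C[SiH:6](C)c1cccnc1>>C[C@@H:2]([O:3]C)[Si:6](C)(C)c1cccnc1`. As drawn, from left to right, this step is an insertion of a singlet carbene into the Si-H bond of a hydrosilane.

What is the carbene? It is `C[C:2][O:3]C`, where C2 has two neighbours, a methyl group and O3, and O3 carries a methyl group of its own. And the hydrosilane? It is `C[SiH:6](C)c1cccnc1`, where Si6 bears two methyl groups, H6 and a pyridine ring. Which ring atom holds the silicon? It is a carbon with one ring carbon between it and the ring nitrogen.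

On the product side you have one molecule, the ether `C[O:3][C@H:2](C)[Si:6](C)(C)c1cccnc1`. What has become of H6? It passes from Si6 to C2, and the Si6-H6 bond is gone. The new C2-Si6 bond joins the two molecules of the left side. C2 now has four different neighbours: a methyl group, O3, Si6 and the former H6. That makes C2 a stereocentre, and the product is drawn as a single enantiomer.

Reaction energies are differences between the separate, relaxed molecules of the two sides; the energies are electronic, in the gas phase; the two levels differ in how the energy is computed, not in the structures: the geometries are those of B3LYP-D3(BJ)/def2-SVP. For this step the calculation gives a reaction energy of -77.4 kcal/mol at B3LYP-D3(BJ)/def2-SVP and of -72.2 kcal/mol at B3LYP-D3(BJ)/def2-TZVP: the reaction energy shifts by +5.2 kcal/mol. Among the 39 steps counted for this class, shifts run from +3.0 kcal/mol to +4.9 kcal/mol in eight cases of ten, with a median of +4.1 kcal/mol; among those counted, this step lies over that span. On a further step of the class, the estimate of the reaction energy at B3LYP-D3(BJ)/def2-TZVP is the value at B3LYP-D3(BJ)/def2-SVP plus 4.1 kcal/mol, give or take 1.1 kcal/mol, that span's farthest reach from its median; the margin is on the shift between the two levels alone, not on how accurate either level is. For this step the rule yields -77.4 kcal/mol plus 4.1 kcal/mol, that is -73.3 kcal/mol; the value computed at B3LYP-D3(BJ)/def2-TZVP is -72.2 kcal/mol, 1.1 kcal/mol away, inside the margin; a step beyond the span's end nearer the median can still lie inside the margin, which is the span's longer side.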